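Take `CC1(C)C[C:7](C)(O)[CH:6]1[OH:1]>>CC(C)(C[CH:7](C)O)[CH:6]=[O:1]` and name the bonds that have to be made and broken: C7-H1 forms, O1-H1 and C7-C6 break. Steps of two public data sets, computed anew, with the same pattern of forming, breaking and order-changing bonds between the same elements make up its class.

What is the molecule on the left? It is a cyclobutane, a saturated ring of four carbons, with hydroxyl groups on two neighbouring ring carbons. Those two carbons are C6 and C7. What sits on C6? It bears one hydrogen and O1, the oxygen of one hydroxyl group, and H1 is the hydrogen on that oxygen. C6 is also bonded to a ring carbon that carries two methyl groups. And C7? It carries a methyl group and the second hydroxyl group, and its other ring neighbour is a methylene carbon, which links it to the dimethyl carbon.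

Now where does H1 go? It starts on O1 and ends on C7, and those two atoms are not bonded to each other in the reactant: C6 stands between them. C7-C6 is a ring bond, so the ring opens. C6-O1 rises to a double bond. The hydroxyl group on C7 has no bond on the list of changes. At the saddle point, the reacting atoms C7, C6, O1 and H1 form a ring of four atoms.

What is new in the product? It is an open chain. C6 is an aldehyde carbon, bearing the doubly bonded O1 and its own hydrogen, and C7 is a secondary alcohol carbon, bearing the former H1 beside its methyl and hydroxyl groups. The dimethyl carbon and the methylene carbon now form the chain between C6 and C7.

Electronic energies in the gas phase, barriers from the minimum at the reactant end of the path; both levels on geometries from B3LYP-D3(BJ)/def2-SVP. At M06-2X/def2-TZVP this step's barrier is 78.0 kcal/mol, at ωB97M-V/def2-TZVP 77.8 kcal/mol: a move by -0.2 kcal/mol. For that change the class's median is -0.3 kcal/mol over 194 steps computed alike; eight of ten lie between -1.2 kcal/mol and 0.0 kcal/mol; this step lies inside that span. Between M06-2X/def2-TZVP and ωB97M-V/def2-TZVP the class's median move is small, -0.3 kcal/mol: on a next step of this class computed alike it is the allowance that counts: 0.9 kcal/mol around the barrier at M06-2X/def2-TZVP with the median added, as in eight of ten or more of these steps. On this step itself 78.0 kcal/mol with the median added gives 77.7 kcal/mol, 0.1 kcal/mol from the 77.8 kcal/mol at ωB97M-V/def2-TZVP: within that allowance; taken as it is, the barrier at M06-2X/def2-TZVP misses that at ωB97M-V/def2-TZVP by 0.2 kcal/mol; this step is itself among the 194 steps counted.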